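Which bonds change in the step `O=[C:5]1[CH2:9][CH:6]=[C:8](C2CCCC2)[CH2:7][O:3]1>>O=[C:5]=[O:3].C1CCC([C:8]([CH:6]=[CH2:9])=[CH2:7])C1`, and what barrier does the calculation give for it?

In the reactant `O=[C:5]1[CH2:9][CH:6]=[C:8](C2CCCC2)[CH2:7][O:3]1`, a cyclopentyl group stands on C8, which carries no hydrogen and is joined by the double bond C6-C8 to C6, which carries one hydrogen. On its other side C8 is joined to the methylene carbon C7, and C7 carries the ring oxygen O3. O3 is bonded to C5, the carbonyl carbon of the ester group, and C5 is joined to the second methylene carbon, C9, which links it to C6.

The step drawn here, read from left to right, is a retro-hetero-Diels-Alder loss of carbon dioxide from a 3,6-dihydro-2-pyranone to a diene.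

The reactant is a six-membered ring of five carbons and one oxygen, and it holds the ester group and one carbon-carbon double bond. The cyclopentyl group is a saturated ring of five carbons, and none of its bonds changes. On the right of the arrow stand two molecules, carbon dioxide `O=[C:5]=[O:3]` and the diene `[CH2:9]=[CH:6][C:8](=[CH2:7])C1CCCC1`. Two ring bonds break: C9-C5 breaks, and C7-O3 breaks. O3-C5 rises to a double bond. C9-C6 rises to a double bond, C8-C7 rises to a double bond, and C6-C8 drops to a single bond. The ring is gone: C9 and C7 are now the two methylene ends of an open-chain diene, C8 bears the cyclopentyl group, and C5 bears two oxygens.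

Barriers from the reactant at its lowest located minimum, in electronic energy, in the gas phase, on geometries optimised at B3LYP-D3(BJ)/def2-SVP. Between B3LYP-D3(BJ)/def2-SVP and B3LYP-D3(BJ)/def2-TZVP this step's barrier moves by -3.0 kcal/mol: from 41.3 kcal/mol to 38.3 kcal/mol. Of its class 476 steps are computed alike: for them that move has a median of -2.9 kcal/mol, and eight of ten lie between -3.5 kcal/mol and -2.3 kcal/mol: this step lies inside that span. In eight of ten or more of these steps the class's median, added to the barrier at B3LYP-D3(BJ)/def2-SVP, gave the barrier at B3LYP-D3(BJ)/def2-TZVP to within 0.6 kcal/mol: on a next step of the class computed alike allow for that much. This step's own sum, 38.4 kcal/mol, misses its barrier at B3LYP-D3(BJ)/def2-TZVP by 0.1 kcal/mol: within the allowance. On the same geometries the more reliable ωB97M-V/def2-TZVP gives this step a barrier of 47.0 kcal/mol.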